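The nitrile partner of this series is `CS(=O)(=O)[C:2]#[N:9]`: its cyano carbon, C2, carries the sulfur of a methyl sulfone group, and N9 stands at the open end of the triple bond. The azide partner has three nitrogens in a row, as in `CC[N:5]=[N+:1]=[N-:3]`. N5 carries the group that varies, N1 in the middle bears the formal positive charge, and N3 at the outer end bears the formal negative charge and no substituent. The reaction of this ethyl member is drawn as `CC[N:5]=[N+:1]=[N-:3].CS(=O)(=O)[C:2]#[N:9]>>CC[n:5]1[n:1][n:3][n:9][c:2]1S(C)(=O)=O`. As drawn, two bonds form, N5-C2 and N3-N9, and no bond breaks. The product contains a ring of five atoms, four nitrogens and one carbon. In that ring, N5 and C2 are neighbours, so the group from the azide and the sulfone end up on adjacent ring atoms, while N1, N3 and N9 carry no substituent.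

All five members share the nitrile, and all five close the same ring. What differs is the group on N5, which sits directly on one of the atoms that take up a new bond. The other azide atom that takes up a new bond, N3, lies two nitrogen-nitrogen links away from N5.

The atom bound to N5 divides the series into two groups. Three members carry a saturated carbon there. In the ethyl member, that carbon is a methylene bearing a methyl group. In the methoxymethyl member, `COC[N:5]=[N+:1]=[N-:3]`, it is a methylene bearing an oxygen, and that oxygen carries a methyl group. In the isopropyl member, `CC(C)[N:5]=[N+:1]=[N-:3]`, it bears two methyl groups and one hydrogen. The other two members carry a benzene ring on N5. In the pentafluorophenyl member, `[N-:3]=[N+:1]=[N:5]c1c(F)c(F)c(F)c(F)c1F`, all five remaining ring positions bear fluorine, including the two carbons next to the one bound to N5. In the 4-chlorophenyl member, `[N-:3]=[N+:1]=[N:5]c1ccc(Cl)cc1`, a single chlorine stands opposite the carbon bound to N5, and the two carbons next to that one bear hydrogen.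

How high is the barrier to forming this ring, and do the two groups of members separate on that scale? Energies are given in electronic energy at ωB97M-V/def2-TZVP//B3LYP-D3(BJ)/def2-SVP in the gas phase and a barrier is counted from the separated molecules, unless something else is named. Across the five azides, in rising order of the barrier in electronic energy above the separated molecules at ωB97M-V/def2-TZVP//B3LYP-D3(BJ)/def2-SVP in the gas phase: the ethyl member, 13.0 kcal/mol, and the isopropyl member, 13.0 kcal/mol, and the methoxymethyl member, 13.8 kcal/mol, about the same; the pentafluorophenyl member, 15.8 kcal/mol; the 4-chlorophenyl member, 17.2 kcal/mol. The spread amounts to a range of 4.2 kcal/mol between the lowest and the highest value of the barrier in electronic energy above the separated molecules at ωB97M-V/def2-TZVP//B3LYP-D3(BJ)/def2-SVP in the gas phase in the series.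

Which other quantity changes from member to member along with this barrier? The geometry at the saddle point is one place to look, and the charges on the reacting atoms are another. Charges are IAO charges and bond orders are Wiberg bond orders in the IAO basis, at B3LYP-D3(BJ)/def2-SVP. As for the place of the saddle point on the path, the transition state is early in all five members. What are the distances between the reacting atoms at that point? The saddle points of the three members with a saturated carbon on N5 show N5-C2 measuring 1.85 Å at the transition state of the ethyl member, N5-C2 measuring 1.84 Å at the transition state of the methoxymethyl member and N5-C2 measuring 1.84 Å at the transition state of the isopropyl member. Those of the two members with a benzene ring on N5 show N5-C2 measuring 1.86 Å at the transition state of the pentafluorophenyl member and N5-C2 measuring 1.88 Å at the transition state of the 4-chlorophenyl member. For the contact between the azide and the nitrile nitrogen, in rising order of the length of N3-N9 at the transition state: the 4-chlorophenyl member, 2.22 Å; the pentafluorophenyl member, 2.27 Å; the methoxymethyl member, 2.35 Å, and the ethyl member, 2.36 Å, and the isopropyl member, 2.37 Å, about the same. Does the N3-N9 distance go along with the barrier?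

Among the five members, in every pair that differs in both, the lower barrier in electronic energy above the separated molecules at ωB97M-V/def2-TZVP//B3LYP-D3(BJ)/def2-SVP in the gas phase goes with the longer N3-N9 distance at the transition state.

The charges on the reacting atoms come next. For N5, the atom that carries the varied group, in rising order of the charge on N5 at the transition state: the methoxymethyl member, -0.18 e; the ethyl member, -0.15 e, and the isopropyl member, -0.15 e, and the 4-chlorophenyl member, -0.14 e, and the pentafluorophenyl member, -0.14 e, about the same. At the nitrile nitrogen, in rising order of the charge on N9 at the transition state: the ethyl member, -0.30 e, and the isopropyl member, -0.30 e, and the methoxymethyl member, -0.30 e, about the same; the 4-chlorophenyl member, -0.27 e, and the pentafluorophenyl member, -0.27 e, about the same. Does the charge on N9 go along with the barrier?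

Among the five members, in every pair that differs in both, the lower barrier in electronic energy above the separated molecules at ωB97M-V/def2-TZVP//B3LYP-D3(BJ)/def2-SVP in the gas phase goes with the more negative charge on N9 at the transition state; in one further pair the barrier differs though that charge does not.

Now the reaction energies. For the whole step, in rising order of the reaction energy in electronic energy between the separate, relaxed molecules of the two sides at ωB97M-V/def2-TZVP//B3LYP-D3(BJ)/def2-SVP in the gas phase: the ethyl member, -44.1 kcal/mol, and the isopropyl member, -43.6 kcal/mol, about the same; the methoxymethyl member, -40.4 kcal/mol; the 4-chlorophenyl member, -37.6 kcal/mol; the pentafluorophenyl member, -36.5 kcal/mol. Does the reaction energy go along with the barrier?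

Among the five members, in six of the seven pairs that differ in both, the lower barrier in electronic energy above the separated molecules at ωB97M-V/def2-TZVP//B3LYP-D3(BJ)/def2-SVP in the gas phase goes with the lower reaction energy between the separate, relaxed molecules of the two sides, in the other one with the higher.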